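`CC(=O)O/[CH:9]=[CH:1]\[CH:7]=[CH2:2].N#C[C:6]#[C:3]C#N>>CC(=O)O[C@H:9]1[CH:1]=[CH:7][CH2:2][C:6](C#N)=[C:3]1C#N`

`CO/[CH:9]=[CH:1]\[CH:7]=[CH2:2].N#C[C:6]#[C:3]C#N>>CO[C@H:9]1[CH:1]=[CH:7][CH2:2][C:6](C#N)=[C:3]1C#N`

The pair shown is made of two reactions of a single class: from left to right as drawn, a Diels-Alder reaction with an alkyne as the dienophile each time.

One group is exchanged between the two structures: the substituent on C9 is the acetoxy group in the acetoxy member and the methoxy group in the methoxy member. The left-hand side of each reaction holds two separate molecules. One is an open-chain diene, its four chain carbons running C9, C1, C7, C2, with double bonds at C1-C9 and C2-C7 and a methylene end at C2. The other is an alkyne with the triple bond C6-C3 and a cyano group on each of these two carbons. The right-hand side of each reaction holds one molecule, built on a six-membered carbon ring. The changes between the two sides are the same in both reactions. C2-C6 forms and C9-C3 forms. C1-C9 drops to a single bond, C2-C7 drops to a single bond, C7-C1 rises to a double bond, and C6-C3 drops to a double bond. The exchanged group sits directly on an atom whose bonds change. On the left-hand side its oxygen is bonded to C9, the diene end opposite C2. On the right-hand side that oxygen is bonded to C9 as a ring carbon, joined by single bonds to C1 and C3.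

The same structures, those optimised in the gas phase, are used in both media; one definition serves both members: right-hand side less left-hand side, taken between the separate, relaxed molecules of the two sides; what is compared throughout is the electronic reaction energy at B3LYP-D3(BJ)/def2-SVP; lower means more negative or less positive, and a lower member is named only where the two differ by more than 1.0 kcal/mol.

Taken in the gas phase, the reaction energy is -63.4 kcal/mol in the acetoxy member's case and -60.8 kcal/mol in the methoxy member's; the difference comes to 2.6 kcal/mol, and the lower value belongs to the acetoxy member.

The acetoxy member has a reaction energy of -66.3 kcal/mol in a conductor-like polarizable continuum model of acetonitrile, the methoxy member one of -63.1 kcal/mol, so that the acetoxy member lies 3.2 kcal/mol lower.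

On paper, the methoxy member's reaction forwards and the acetoxy member's backwards add up to an exchange, whose energy is the methoxy member's reaction energy less the acetoxy member's.

The acetoxy member's reaction energy shifts by -2.9 kcal/mol between the gas phase and the conductor-like model of acetonitrile; the methoxy member's shifts by -2.3 kcal/mol; the difference reads +2.6 kcal/mol in the gas phase and +3.2 kcal/mol in the conductor-like model of acetonitrile and so changes by 0.6 kcal/mol.

For 67 pairs from 89 reactions of the class, a pair's difference changes by a median of 0.4 kcal/mol, against 1.1 kcal/mol for a reaction energy alone, both as sizes; in eight pairs out of ten the change is 0.9 kcal/mol or less; 53 pairs can be ranked in the gas phase, and in the conductor-like model of acetonitrile the ranking is unchanged in 46, reversed in none and lost, as too close, in 7; this pair is part of that count.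

If a further pair from the class is to be judged, the difference in the gas phase is kept as the estimate in the conductor-like model of acetonitrile, with 0.9 kcal/mol either way covering eight cases out of ten; the ranking is kept in 46 of 53 ranked pairs; for a single reaction energy the median shift is 1.1 kcal/mol, two times the difference's 0.4 kcal/mol or more; agreement between the two settings is counted; the accuracy of the continuum model is a separate matter.

For this pair the rule is off by 0.6 kcal/mol, a miss within the 0.9 kcal/mol that covers eight pairs in ten; the ranking is the same both times: the acetoxy member lies lower in the gas phase and in the conductor-like model of acetonitrile.

How often such an estimate holds was counted on some computed cases of the class; for further cases it may hold less often.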